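Start with what the drawing gives you: `C[CH2:4][OH:5].CCC[N:1]=[CH2:9]>>C[CH:4]=[O:5].CCC[NH:1][CH3:9]`. C4 carries a methyl group, O5 and H4, and O5 carries H5. N1 carries a propyl chain, and its double-bond partner C9 is a bare methylene end. The step drawn here, read from left to right, is an uncatalysed transfer of two hydrogens from an alcohol to an imine. Which bonds have to change? H4-C4 breaks and H4-C9 forms; O5-H5 breaks and H5-N1 forms. C4-O5 rises to a double bond, and C9-N1 drops to a single bond.

What would you predict from the structures alone? The forecaster pictured a single concerted transfer around the ring of C4, O5, H5, N1, C9 and H4. The forecaster thought the propyl group on N1 and the open methylene end at C9 would help a little. The forecaster reasoned that two strong bonds to hydrogen had to stretch at once, and that no metal or acid would polarize either partner. The forecaster concluded that these costs should outweigh that help. For the overall energy, the forecaster argued that adding hydrogen across the carbon-nitrogen double bond should release more than adding it across the carbon-oxygen double bond.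

How high is the barrier, then? Before any number, agree on the terms: unless something else is named, an energy here is an electronic energy at ωB97M-V/def2-TZVP on geometries from B3LYP-D3(BJ)/def2-SVP in the gas phase and a barrier is counted from the separated molecules. The calculation arrives at a barrier that comes to 28.1 kcal/mol above the separated molecules, in electronic energy at ωB97M-V/def2-TZVP//B3LYP-D3(BJ)/def2-SVP in the gas phase. The blind forecast of 33.0 kcal/mol for the barrier in electronic energy above the separated molecules at ωB97M-V/def2-TZVP//B3LYP-D3(BJ)/def2-SVP in the gas phase lies 4.9 kcal/mol over the calculated value.

What happens when you change the kind of energy? Including zero-point energy leads to a barrier that comes to 26.2 kcal/mol above the separated molecules, in electronic energy with zero-point energy at ωB97M-V/def2-TZVP//B3LYP-D3(BJ)/def2-SVP in the gas phase. Enthalpy brings a barrier that comes to 25.4 kcal/mol above the separated molecules, in enthalpy at ωB97M-V/def2-TZVP//B3LYP-D3(BJ)/def2-SVP in the gas phase. Free energy brings a barrier that comes to 38.1 kcal/mol above the separated molecules, in free energy (harmonic, 1 atm) at ωB97M-V/def2-TZVP//B3LYP-D3(BJ)/def2-SVP in the gas phase. The treatment of low modes after Grimme gives each vibration an entropy between that of a harmonic oscillator and that of a free rotor, closer to the rotor the softer the vibration, while zero-point energy and enthalpy stay harmonic. With that treatment you arrive at a barrier that comes to 38.7 kcal/mol above the separated molecules, in free energy (low modes after Grimme, 1 atm) at ωB97M-V/def2-TZVP//B3LYP-D3(BJ)/def2-SVP in the gas phase. The other standard state gives a barrier that comes to 36.2 kcal/mol above the separated molecules, in free energy (harmonic, 1 M) at ωB97M-V/def2-TZVP//B3LYP-D3(BJ)/def2-SVP in the gas phase. Its counterpart with the low modes treated is a barrier that comes to 36.8 kcal/mol above the separated molecules, in free energy (low modes after Grimme, 1 M) at ωB97M-V/def2-TZVP//B3LYP-D3(BJ)/def2-SVP in the gas phase.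

And the level of theory? Keep the geometries and change the method: on the geometries optimised at B3LYP-D3(BJ)/def2-SVP, the saddle point's and those of the minima on both sides, the barrier in electronic energy above the separated molecules in the gas phase comes to 17.3 kcal/mol at B3LYP-D3(BJ)/def2-SVP, 22.9 kcal/mol at B3LYP-D3(BJ)/def2-TZVP, 28.0 kcal/mol at M06-2X/6-311+G(d,p), 21.5 kcal/mol at ωB97X-D/def2-SVP and 28.1 kcal/mol at ωB97M-V/def2-TZVP. Now take each against the level of the geometries. First, going from B3LYP-D3(BJ)/def2-SVP to B3LYP-D3(BJ)/def2-TZVP//B3LYP-D3(BJ)/def2-SVP, in electronic energy in the gas phase, raises the barrier, counted from the separated molecules, by 5.6 kcal/mol. Next, going from B3LYP-D3(BJ)/def2-SVP to ωB97X-D/def2-SVP//B3LYP-D3(BJ)/def2-SVP, in electronic energy in the gas phase, raises the barrier, counted from the separated molecules, by 4.2 kcal/mol. Then, going from B3LYP-D3(BJ)/def2-SVP to M06-2X/6-311+G(d,p)//B3LYP-D3(BJ)/def2-SVP, in electronic energy in the gas phase, raises the barrier, counted from the separated molecules, by 10.7 kcal/mol.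

Last comes the surrounding medium. To begin, going from the gas phase to a conductor-like polarizable continuum model of acetonitrile at B3LYP-D3(BJ)/def2-SVP, in electronic energy, raises the barrier, counted from the separated molecules, by 1.3 kcal/mol. Next, going from the gas phase to the SMD (solvation model based on density) continuum model of acetonitrile at B3LYP-D3(BJ)/def2-SVP, in electronic energy, moves the barrier, counted from the separated molecules, by 0.8 kcal/mol: the two values count as about the same. Then, going from the gas phase to a conductor-like polarizable continuum model of toluene at B3LYP-D3(BJ)/def2-SVP, in electronic energy, moves the barrier, counted from the separated molecules, by 0.9 kcal/mol: the two values count as about the same. Finally, going from the gas phase to the SMD (solvation model based on density) continuum model of toluene at B3LYP-D3(BJ)/def2-SVP, in electronic energy, moves the barrier, counted from the separated molecules, by 0.3 kcal/mol: the two values count as about the same.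

Where does the step lead? The path shows a reaction energy of -3.9 kcal/mol between the minima at the two ends of the path, in electronic energy at ωB97M-V/def2-TZVP//B3LYP-D3(BJ)/def2-SVP in the gas phase. The geometry's own method has a reaction energy of -3.8 kcal/mol between the minima at the two ends of the path, in electronic energy at B3LYP-D3(BJ)/def2-SVP in the gas phase. The calculation adds a reaction energy of -8.0 kcal/mol between the separate, relaxed molecules of the two sides, in electronic energy at ωB97M-V/def2-TZVP//B3LYP-D3(BJ)/def2-SVP in the gas phase. The blind forecast of -6.0 kcal/mol for the reaction energy in electronic energy between the separate, relaxed molecules of the two sides at ωB97M-V/def2-TZVP//B3LYP-D3(BJ)/def2-SVP in the gas phase lies 2.0 kcal/mol over the calculated value and counts as a hit.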